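Both paths begin with the same ring skeleton and end in the same two kinds of fragment: a diene and carbon dioxide. The reactant on the E-alkene side is `C[C@H:3]1[CH:5]=[C:6](C2CCCC2)[CH2:9][C:8](=O)[O:2]1`, a six-membered cyclic ester. A methyl group stands on C3, a cyclopentyl group on C6, C5 and C6 share the ring double bond, and the methylene C9 links C6 to the carbonyl carbon C8; O2 joins C8 to C3 across the ring. On the Z-alkene side the reactant is `C[C@@H:3]1[CH:5]=[C:6](C2CCCC2)[CH2:9][C:8](=O)[O:2]1`, the same ring drawn with the opposite configuration at C3. The two drawings are mirror images, and either enantiomer can take either path.

The two reactions as drawn are `C[C@H:3]1[CH:5]=[C:6](C2CCCC2)[CH2:9][C:8](=O)[O:2]1>>C/[CH:3]=[CH:5]/[C:6](C1CCCC1)=[CH2:9].O=[C:8]=[O:2]` and `C[C@@H:3]1[CH:5]=[C:6](C2CCCC2)[CH2:9][C:8](=O)[O:2]1>>C/[CH:3]=[CH:5]\[C:6](C1CCCC1)=[CH2:9].O=[C:8]=[O:2]`. In both, two ring bonds break, C9-C8 and C3-O2, and the ring opens. C8 leaves with both its oxygens as `O=[C:8]=[O:2]`, and O2-C8 rises to a double bond. C9-C6 and C5-C3 each rise to a double bond, and C6-C5 drops to a single bond. What remains is a chain of four carbons, C9, C6, C5 and C3, carrying the cyclopentyl group on C6 and the methyl group on C3. The fork lies in the geometry of the double bond between C3 and C5: the E-alkene path leads to `C=C(/C=C/C)C1CCCC1`, the Z-alkene path to `C=C(/C=C\C)C1CCCC1`.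

With one set of bond changes on both paths, three questions stay open. How high is each barrier, how far has each breaking bond come at the transition state, and where do the two transition states differ?

Start with the geometry of the saddle points. The optimised E-alkene structure has 1.71 Å for C9-C8 and 2.24 Å for C3-O2 at the E-alkene transition state. The optimised Z-alkene structure has 1.74 Å for C9-C8 and 2.30 Å for C3-O2 at the Z-alkene transition state.

Now the heights of these two structures. Throughout, energies are given in electronic energy at ωB97M-V/def2-TZVP//B3LYP-D3(BJ)/def2-SVP in the gas phase and a barrier is counted from the reactant at its lowest located minimum, unless something else is named. In the calculation, from the Z-alkene path to the E-alkene path the barrier in electronic energy above the reactant at its lowest located minimum at ωB97M-V/def2-TZVP//B3LYP-D3(BJ)/def2-SVP in the gas phase goes down by 7.9 kcal/mol, from 46.6 kcal/mol to 38.7 kcal/mol. With both barriers in place, the E-alkene path is favoured over the Z-alkene path, of the paths computed.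

What separates the two saddle points? Progress along a bond is read here from its order: the bond orders are of Wiberg's kind, in the IAO basis, at B3LYP-D3(BJ)/def2-SVP. On that measure, the two paths are about the same in the C9-C8 distance, the share of its change in bond order that C9-C8 has made and the share of its change in bond order that C3-O2 has made, all at the transition state. The remaining distance to compare belongs to the carbon-oxygen bond: C3-O2 at the Z-alkene transition state, 2.30 Å, is longer than that bond at the E-alkene transition state, 2.24 Å.

Which breaking bond has come further on each path? At the E-alkene transition state, C9-C8 is less advanced than C3-O2. Likewise, at the Z-alkene transition state, C9-C8 is less advanced than C3-O2.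

Where along each path does the saddle point lie? The transition state is central in both paths.

The product sides can be set beside each other as well: the reaction energy in electronic energy between the separate, relaxed molecules of the two sides at ωB97M-V/def2-TZVP//B3LYP-D3(BJ)/def2-SVP in the gas phase on the Z-alkene path, 7.1 kcal/mol, is higher than that on the E-alkene path, 4.9 kcal/mol.

A second pair of barriers comes from the method used for the geometries: the barrier in electronic energy above the reactant at its lowest located minimum at B3LYP-D3(BJ)/def2-SVP in the gas phase on the Z-alkene path, 40.1 kcal/mol, is higher than that on the E-alkene path, 33.4 kcal/mol.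

Does the barrier go along with the C3-O2 distance at the transition state?

In this pair the lower barrier in electronic energy above the reactant at its lowest located minimum at ωB97M-V/def2-TZVP//B3LYP-D3(BJ)/def2-SVP in the gas phase goes with the shorter C3-O2 distance at the transition state.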